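`CC[N:5]=[N+:6]=[N-:9].FC(F)(F)C[C:3]#[CH:4]>>CC[n:5]1[n:6][n:9][cH:4][c:3]1CC(F)(F)F`

`CC[N:5]=[N+:6]=[N-:9].COC(=O)OC[C:3]#[CH:4]>>CC[n:5]1[n:6][n:9][cH:4][c:3]1COC(=O)OC`

One class holds both reactions shown: taken from left to right as drawn, either one is a 1,3-dipolar cycloaddition of an azide to an alkyne.

The single change between the two reactions is one group: the trifluoromethyl member bears a trifluoromethyl group at the position where the methoxycarbonyloxy member bears a methoxycarbonyloxy group. The left-hand side of each reaction holds two molecules. One is ethyl azide, a chain of the three nitrogens N5, N6 and N9 with the ethyl group on N5. The other is a terminal alkyne with the triple bond C3-C4, a hydrogen on C4 and a methylene carbon on C3. The right-hand side of each reaction holds a single molecule, with a five-membered ring of N5, N6, N9, C4 and C3. Two bonds are new there, N5-C3 and N9-C4. The triple bond C3-C4 is gone, and C3-C4 is a ring bond; N6-N9, a bond of the azide chain on the left-hand side, is a ring bond too. The changed group stands on the methylene carbon on both sides, through its carbon in the trifluoromethyl member and through an oxygen in the methoxycarbonyloxy member. It therefore lies one carbon away from C3, an atom of the alkyne on the left-hand side and a ring atom bonded to N5 on the right-hand side.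

One definition serves both members: right-hand side less left-hand side, taken between the separate, relaxed molecules of the two sides; reaction energies are ranked with their signs, the more negative being the lower, and not ranked at 1.0 kcal/mol or less apart; the same structures, those optimised at B3LYP-D3(BJ)/def2-SVP, are used at both levels; the reaction energies compared are electronic ones, for the gas phase. The trifluoromethyl member's reaction energy at B3LYP/def2-SVP amounts to -70.3 kcal/mol, the methoxycarbonyloxy member's to -71.7 kcal/mol: a difference of 1.4 kcal/mol, and the methoxycarbonyloxy member lies lower. At B3LYP-D3(BJ)/def2-SVP the reaction energy of the trifluoromethyl member is -76.8 kcal/mol and that of the methoxycarbonyloxy member -79.4 kcal/mol; the methoxycarbonyloxy member's reaction energy is the lower of the two, by 2.6 kcal/mol. The difference, the methoxycarbonyloxy member's reaction energy less the trifluoromethyl member's, is itself a reaction energy: that of a formal exchange, the methoxycarbonyloxy member's reaction run forwards and the trifluoromethyl member's run backwards. The step from B3LYP/def2-SVP to B3LYP-D3(BJ)/def2-SVP changes the reaction energy of the trifluoromethyl member by -6.5 kcal/mol and that of the methoxycarbonyloxy member by -7.7 kcal/mol; the difference was -1.4 kcal/mol and becomes -2.6 kcal/mol: a change of 1.2 kcal/mol. For 697 counted pairs from 504 reactions of the class, by size, reaction energies shift by 6.4 kcal/mol in the median and differences change by 0.5 kcal/mol; eight in ten differences change by no more than 1.0 kcal/mol; for the 446 pairs that can be ranked at B3LYP/def2-SVP, the ranking at B3LYP-D3(BJ)/def2-SVP is the same in 388, reversed in 4 and too close to call in 54; this pair is one of the pairs counted for the class. If a further pair from the class is to be judged, no correction is applied: the difference at B3LYP/def2-SVP is taken over at B3LYP-D3(BJ)/def2-SVP, and eight times out of ten that misses by 1.0 kcal/mol or less; of the 446 ranked pairs the ranking survives in 388; one reaction energy alone shifts by 6.4 kcal/mol in the median, at least double the 0.5 kcal/mol of a difference; agreement between the two settings is counted; the accuracy of either level is a separate matter. In this pair the difference changes by 1.2 kcal/mol, outside the rule's 1.0 kcal/mol; at B3LYP/def2-SVP as at B3LYP-D3(BJ)/def2-SVP, the lower reaction energy belongs to the methoxycarbonyloxy member.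

How often such an estimate holds was counted on some computed cases of the class; for further cases it may hold less often.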